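Take nothing on trust and read the groups off the drawing: `NCc1ccccc1NC(=O)c1cc2cc([N+](=O)[O-])[cH:4][cH:3]c2[nH]1.F[C:1](F)F>>NCc1ccccc1NC(=O)c1cc2c([nH]1)=[CH:3][C@@H:4]([C:1](F)(F)F)[C]([N+](=O)[O-])C=2`. C4 carries one hydrogen and is bonded to the ring carbon that bears the nitro group. Its other ring neighbour is C3, which also carries one hydrogen and is bonded to the fusion carbon that bears the ring nitrogen. The amide group stands on the five-membered ring. C1, in the trifluoromethyl radical, carries three fluorines. In kind, the step is an attack of a small carbon radical at a carbon of a six-membered aromatic ring.

What has to change, on the evidence of the drawing? One bond forms, C4-C1, and none breaks. C4 keeps its hydrogen and has four single bonds in the product. C4-C3 becomes a single bond. The product is drawn with its unpaired electron on the carbon that bears the nitro group.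

None of this says how close C1 stands to C4 in the transition state, or what C4-C3 looks like there. So what has to be known is the geometry of that one structure. The transition state has C4-C1 at 2.25 Å at the saddle point and C4-C3 at 1.40 Å in the transition state. What are these lengths to be set against? The substrate has C4-C3 at 1.37 Å in the path's first minimum. The product has C4-C3 measuring 1.50 Å at the path's product end and C4-C1 at 1.54 Å at the end of the path.

Two questions remain: how high is the barrier, and where does the step come out? As for energies, barriers start from the isolated molecules, in gas-phase free energy (low modes treated after Grimme, 298 K, 1 atm). The neural network potential OrbMol v2 provided both energies and geometries. This addition has a barrier of 14.2 kcal/mol. The step closes with a -11.9 kcal/mol reaction energy, between the separated, relaxed molecules of the two sides. The path was followed from a single initial conformer. The potential stands in for ωB97M-V with def2-TZVPD. A correction fitted to DFT on related steps raised the energy of the separated reactants by four tenths of a kcal/mol.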